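Question: what does a reader of the bare structures forecast for the ring closure between `[CH2-:2][N+:6]#[C:1]c1ccccc1` and `[CH:8]#[C:3]C(C)=O` to give `CC(=O)C1=CC(c2ccccc2)=NC1`, and what does the calculation give for each item?

The forecaster thought at once of a cycloaddition between a three-atom dipole and an alkyne that carries an acetyl group. It reasoned, probably mistakenly, that the dipole's occupied frontier orbital should weigh heaviest on the methylene terminus C2; in a nitrile ylide of this kind that orbital is usually heaviest on the nitrile carbon C1. The forecaster mistook C3 for the most electrophilic carbon of the alkyne, which is really the terminal carbon C8, and it reasoned from this mistake that C2-C3 should be the shorter contact at the transition state. C1-C8 was expected to be the longer contact of the two. For the barrier, the forecaster argued that the dipole should lie high in energy and that the acetyl group should pull the alkyne's empty orbital down, so that the orbital gap would be small and the reaction fast. It thought that the phenyl group on C1 would steady the dipole and add something to the barrier. The forecaster assumed a further cost from bringing the two molecules into one arrangement, and it expected the alkyne to pay somewhat for its bending. The forecaster concluded that the transition state should be early, since both new contacts would still be long against their final lengths and the dipole would not yet be much bent.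

Now the structures as drawn. To fix names, partner A is `[CH2-:2][N+:6]#[C:1]c1ccccc1`, which bears C1, C2 and N6, and partner B is `[CH:8]#[C:3]C(C)=O`, which bears C3 and C8. C1 bears the phenyl group and is joined to N6, which is joined to the methylene carbon C2. C3 bears the acetyl group and C8 is the terminal carbon of the alkyne. C1-C8 forms and C2-C3 forms, so a five-membered ring closes. In the drawn product the triple bond of the alkyne has become a double bond inside that ring, and so has the C1-N6 triple bond.

The geometry of the saddle point comes next. The optimised structure shows C1-C8 at 2.35 Å at the transition state. On that contact, the forecast of 2.60 Å for C1-C8 was 0.25 Å too long. For the other new contact the optimised saddle point has C2-C3 at 2.82 Å. The forecast of 2.20 Å for C2-C3 was 0.62 Å too short. At the far end of the path stand C1-C8 at 1.47 Å at the product end of the path and C2-C3 at 1.51 Å.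

How far have the bonds changed at that point? A word on definitions: by bond order is meant the Wiberg bond order in the IAO basis, by charge the IAO charge, at B3LYP-D3(BJ)/def2-SVP. In the calculation C1-C8 has covered 20% of the way to its product bond order at the transition state, and C2-C3 has covered 9% of the way to its product bond order. Across both, the two forming bonds have made 15% of their change in bond order on average. As to the position of the saddle point along the path, the blind forecast that the transition state would be early holds: this is an early transition state.

The orbitals and the charge flow can be read beside this. Between the frontier levels, the gap from the HOMO of partner A to the LUMO of partner B at B3LYP-D3(BJ)/def2-SVP, 3.6 eV, is smaller than the gap from the HOMO of partner B to the LUMO of partner A at B3LYP-D3(BJ)/def2-SVP, 5.9 eV. In charge, partner A has given up 0.20 e of charge at the transition state.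

What remains is the height of the saddle point. The convention for the energies: what follows is free energy (harmonic, 1 M) at ωB97M-V/def2-TZVP on geometries from B3LYP-D3(BJ)/def2-SVP in the gas phase wherever nothing else is named, with each barrier counted from the complex of the two partners. The ring closure ends with a reaction energy in free energy (harmonic, 1 M) between the minima at the two ends of the path at ωB97M-V/def2-TZVP//B3LYP-D3(BJ)/def2-SVP in the gas phase that comes to -85.3 kcal/mol. The climb to the saddle point is an 8.9 kcal/mol barrier in free energy (harmonic, 1 M) above the complex of the two partners at ωB97M-V/def2-TZVP//B3LYP-D3(BJ)/def2-SVP in the gas phase. Against this value, the blind forecast of 12.0 kcal/mol for the barrier in free energy (harmonic, 1 M) above the complex of the two partners at ωB97M-V/def2-TZVP//B3LYP-D3(BJ)/def2-SVP in the gas phase was 3.1 kcal/mol too high.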